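The bond changes belong to this step: `[Ni:3](<-[P:1](C)(C)C)([Br:5])[C@@H:2](C(=O)OC)[CH2:6]c1ccccc1Cn1cc(C(=O)O)nn1>>[NiH:3]<-1([Br:5])(<-[CH:2](=[CH:6]1c1ccccc1Cn1cc(nn1)C(=O)O)C(OC)=O)<-[P:1](C)(C)C`. By the drawing, Ni3-H6 forms, and C6-H6 breaks; C6 joins Ni3 as part of the bound alkene. In kind, the step is a beta-hydride elimination at nickel. The ligands on Ni3 at the start include trimethylphosphine and bromide. C2, bonded to Ni3, carries a methyl ester, and C6, bonded to C2, carries a benzene ring. On the neighbouring ring carbon, a methylene group links that ring to a nitrogen of a triazole, and the triazole bears a carboxylic acid. Both energies and geometries were produced by OrbMol v2, which is a neural network potential. At the start H6 and C6 are held by Ni3 in an agostic contact that is not drawn. On Ni3, C2 lies opposite P1 at the start and the former H6 opposite Br5 at the end; rearranged forms were left out. The bound alkene ends with its two groups on opposite sides of the double bond.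

The forecaster was given the structures, the type of step, the method and a remark on the start, and no number. The forecaster took the start to lie far along the path, with the metal's empty site already occupied and the C6-H6 bond already stretched, and concluded that the barrier covered only the final transfer of H6 and was small. Nickel, carrying a compact phosphine and a weakly donating bromide, seemed electron-poor enough to hold that contact firmly, which lowered the start somewhat and kept the path short. The aryl ring on benzylic C6 was thought to help that carbon take on alkene character as the bond broke, while the ester on C2 made the new alkene electron-poor, conjugated with both carbonyl and ring, and a good acceptor of back-donation from the metal. The forecaster also judged the arrangement around the metal favourable: the alkene stayed opposite the phosphine, roughly where C2 began, the hydride sat opposite the weak donor bromide, and the strongly donating alkyl stopped competing directly with the phosphine. Even so, it reasoned that a strong carbon-hydrogen bond and a carbon-metal sigma bond were being traded for a metal-hydride bond and a pi contact, and it expected a mildly uphill step, with a small extra penalty from the crowded aryl substituent. The saddle point was placed fairly late, with Ni3-H6 already near a true hydride length and slightly longer than its final value.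

The path of the hydrogen comes first. Ni3-H6 is 1.61 Å in the first minimum, 1.45 Å in the transition state and 1.45 Å in the second minimum. In the first minimum C6-H6 comes to 1.22 Å, and the angle C6-H6-Ni3 is 95° in the first minimum. Ni3-C6 is 2.11 Å in the first minimum. No length is given for C6-H6 at the saddle point, where the method is less certain. The guess for Ni3-H6 in the transition structure, 1.47 Å, turned out 0.02 Å too long. The other contacts at the metal complete the picture. Ni3-C2 is 1.91 Å in the first minimum and 2.03 Å in the transition structure. Ni3-P1 reads 2.16 Å in the transition structure, against 2.23 Å in the first minimum and 2.14 Å in the second minimum. In the first minimum Ni3-Br5 is 2.28 Å, at the transition state 2.33 Å, in the second minimum 2.36 Å. Along the carbon chain, C2-C6 measures 1.40 Å in the transition state, against 1.48 Å in the first minimum and 1.36 Å in the second minimum.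

The energies follow the geometries. OrbMol v2 was fitted to ωB97M-V/def2-TZVPD, and a small network taught at that level on similar steps corrected its electronic energies. All three points were computed with paired spins, as a singlet. Gas-phase electronic energy is meant, counted from the starting minimum. The step requires a climb of 3.8 kcal/mol to the saddle point. The barrier rests on a single starting conformer. The guess of 7.0 kcal/mol for the barrier proved 3.2 kcal/mol too high. The end lies 1.4 kcal/mol above the start. The forecast of 3.0 kcal/mol for the end minus the start came out 1.6 kcal/mol too high. One barrier of the step, forward or back, lies near the error of the method. Zero-point energy is missing from the electronic energies, while a hydrogen moves in this step.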